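The reactant end of the path holds an intact five-membered ring, `CCC(C)(C)c1nsc(=O)o1`, with a branched alkyl chain on one ring carbon and an exocyclic carbonyl oxygen on the other. The labelled reaction is `CCC(C)(C)[c:8]1[n:2][s:6][c:3](=O)[o:5]1>>CCC(C)(C)[C:8]#[N+:2][S-:6].O=[C:3]=[O:5]`. The step drawn here, read from left to right, is a loss of carbon dioxide from a 1,3,4-oxathiazol-2-one to a nitrile sulfide. Going round the ring from the carbon that bears the alkyl chain, C8 is bonded to N2, N2 to S6, S6 to C3, C3 to O5, and O5 back to C8. C3 carries the exocyclic oxygen. The right-hand side of the reaction holds two molecules, `CCC(C)(C)[C:8]#[N+:2][S-:6]` and `O=[C:3]=[O:5]`. Two ring bonds break, C8-O5 and S6-C3. The ring atoms split into two fragments: C8, N2 and S6 in one, C3 and O5 in the other. In the drawn products, C8 and N2 are joined by a triple bond, with a formal positive charge on N2 and a formal negative charge on S6. C3 keeps its exocyclic oxygen and ends with two double bonds to oxygen, one of them to O5. The alkyl chain on C8 takes no part in the bonds that change as drawn. The drawing leaves open how the two breaking bonds relate to each other along the path, where the transition state lies and how high it stands.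

Barriers are counted from the minimum at the reactant end of the path; unless something else is named they are given in electronic energy, in the gas phase, at B3LYP-D3(BJ)/def2-SVP. Bond orders are Wiberg bond orders in the IAO basis and charges are IAO charges. The two bonds to watch are C8-O5 and S6-C3. At 2% of the stretch of the path in which the bonds change the electronic energy at B3LYP-D3(BJ)/def2-SVP in the gas phase is 5.2 kcal/mol above the minimum at the reactant end of the path, with C8-O5 at 1.46 Å (bond order 0.95), S6-C3 at 1.84 Å (0.98). Do C8-O5 and S6-C3 change together or one after the other? Along the path S6-C3 lags behind C8-O5. How far along the stretch does each bond reach its halfway mark? C8-O5 is half changed at 30% of the stretch of the path in which the bonds change, and S6-C3 is half changed at 49% of that stretch.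

Where does the transition state lie? The transition state lies at 47% of that stretch. How far have the bond changes come there? Judged by how far the bond changes have come at the transition state, 62% on average (under 40% early, over 60% late), the transition state is late; the per cent of the stretch says where it lies on the way, which is another measure. How high does the saddle point stand? The climb comes out as a barrier of 31.7 kcal/mol in electronic energy above the minimum at the reactant end of the path at B3LYP-D3(BJ)/def2-SVP in the gas phase. Beside it stands a barrier of 37.9 kcal/mol in electronic energy above the minimum at the reactant end of the path at ωB97M-V/def2-TZVP//B3LYP-D3(BJ)/def2-SVP in the gas phase. C8-O5 and S6-C3 are again the bonds to look at. At 47% of the stretch of the path in which the bonds change the electronic energy at B3LYP-D3(BJ)/def2-SVP in the gas phase is 31.7 kcal/mol above the minimum at the reactant end of the path, with C8-O5 at 2.07 Å (bond order 0.25), S6-C3 at 2.17 Å (0.54). At 47% of that stretch the path is not yet at its end: the energy there lies 22.1 kcal/mol above the minimum at the product end of the path. The step carries a 9.6 kcal/mol reaction energy in electronic energy between the minima at the two ends of the path at B3LYP-D3(BJ)/def2-SVP in the gas phase.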